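Note to self, bonds made and broken in `C/[N+:2]([CH2-:1])=[CH:6]/[C:5](C)=O.C/[CH:7]=[N:4]/C>>C[N:2]1[CH2:1][N:4](C)[C@H:7](C)[C@H:6]1[C:5](C)=O`: C6-C7 forms, C1-N4 forms, and no bond breaks outright, while C7-N4 and N2-C6 each drop to a single bond. Reading the left side: the azomethine ylide has a formal plus charge on N2 and a formal minus charge on C1, a methyl group on N2, and an acetyl group on C6, with C5 as its carbonyl carbon. The imine carries one methyl group on C7 and one on N4. On the right side there is a five-membered ring of N2, C1, N4, C7 and C6, with the acetyl group still on C6.

As drawn, from left to right, this step is a 1,3-dipolar cycloaddition of an azomethine ylide to an imine.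

The saddle point and the minima on both sides were optimised at B3LYP-D3(BJ)/def2-SVP in the gas phase, and every other level here is a single point on those structures. The saddle point has an endo, s-cis shape: the methyl group on C7 points to the side of N2, the dipole's middle atom, and the carbonyl oxygen lies on the same side of its bond to C6 as the double bond to N2. How high is the barrier to closing C1-N4 and C6-C7? And which way, and by how much, does each single point shift it?

The setting, unless another is named: electronic energy, B3LYP-D3(BJ)/def2-SVP, the gas phase, with a barrier measured from the separated molecules. Shifts come first, one level at a time. In the calculation, in electronic energy in the gas phase, the change from B3LYP-D3(BJ)/def2-SVP to B3LYP/def2-SVP//B3LYP-D3(BJ)/def2-SVP raises the barrier, counted from the separated molecules, by 10.3 kcal/mol. For the second single point, in electronic energy in the gas phase, the change from B3LYP-D3(BJ)/def2-SVP to M06-2X/6-31G(d)//B3LYP-D3(BJ)/def2-SVP moves the barrier, counted from the separated molecules, by 0.5 kcal/mol: the two values count as about the same. Next on the list, in electronic energy in the gas phase, the change from B3LYP-D3(BJ)/def2-SVP to PBE0-D3(BJ)/def2-TZVP//B3LYP-D3(BJ)/def2-SVP raises the barrier, counted from the separated molecules, by 1.6 kcal/mol. And for the fourth, in electronic energy in the gas phase, the change from B3LYP-D3(BJ)/def2-SVP to ωB97M-V/def2-TZVP//B3LYP-D3(BJ)/def2-SVP raises the barrier, counted from the separated molecules, by 3.5 kcal/mol.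

Now the barriers themselves, in the same sequence. As computed, one set of structures, the saddle point and the minima on both sides as optimised at B3LYP-D3(BJ)/def2-SVP, gives a barrier in electronic energy above the separated molecules in the gas phase of 5.5 kcal/mol at B3LYP-D3(BJ)/def2-SVP, 15.8 kcal/mol at B3LYP/def2-SVP, 5.0 kcal/mol at M06-2X/6-31G(d), 7.1 kcal/mol at PBE0-D3(BJ)/def2-TZVP and 9.0 kcal/mol at ωB97M-V/def2-TZVP.

What about the far end of the path, the ring against the two open molecules? The step comes out with a reaction energy of -40.6 kcal/mol between the separate, relaxed molecules of the two sides, in electronic energy at B3LYP-D3(BJ)/def2-SVP in the gas phase. The first single point assigns it a reaction energy of -31.8 kcal/mol between the separate, relaxed molecules of the two sides, in electronic energy at B3LYP/def2-SVP//B3LYP-D3(BJ)/def2-SVP in the gas phase. The second assigns it a reaction energy of -49.6 kcal/mol between the separate, relaxed molecules of the two sides, in electronic energy at M06-2X/6-31G(d)//B3LYP-D3(BJ)/def2-SVP in the gas phase. The third gives a reaction energy of -43.6 kcal/mol between the separate, relaxed molecules of the two sides, in electronic energy at PBE0-D3(BJ)/def2-TZVP//B3LYP-D3(BJ)/def2-SVP in the gas phase. The fourth gives a reaction energy of -45.6 kcal/mol between the separate, relaxed molecules of the two sides, in electronic energy at ωB97M-V/def2-TZVP//B3LYP-D3(BJ)/def2-SVP in the gas phase.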